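Reading `O=C(C(F)(F)F)[C:3]1=[CH:8][CH2:12][CH2:7][CH:11]=[CH:9]1.N#C/[CH:10]=[CH:13]/C#N>>O=C(C(F)(F)F)[c:3]1[cH:8][cH:12][cH:7][cH:11][cH:9]1.N#C[CH2:10][CH2:13]C#N`, the bonds to make are H12-C10 and H7-C13, and the bonds to break are H12-C12 and C7-H7. The step drawn here, read from left to right, is a transfer of two hydrogens from a dihydroarene to an alkene, drawn as one step. Partner A is `O=C([C:3]1=[CH:8][CH2:12][CH2:7][CH:11]=[CH:9]1)C(F)(F)F`, which bears H12, C3, H7, C7, C8, C9, C11 and C12, and partner B is `N#C/[CH:10]=[CH:13]/C#N`, which bears C10 and C13.

H12 sits on C12 and H7 on C7, and these two carbons are neighbours in the six-membered ring of partner A. C3 carries the carbonyl group with its trifluoromethyl group. In partner B, C10 and C13 are the two alkene carbons, and each bears a cyano group. C10-C13 drops to a single bond. The ring of partner A ends up as a benzene ring.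

That leaves several open questions. Do both hydrogens leave the ring in one event? Where between the two ends of the path does the transition state lie? Which partner gives electrons, and how high is the pass?

As for the course of the step, the path has a single stage. In partner A as it starts, the calculation has H12-C12 measuring 1.11 Å at the reactant end of the path and C7-H7 measuring 1.10 Å. The four bonds then show 1.44 Å for H12-C10 and 1.53 Å for H7-C13 and 1.32 Å for H12-C12 and 1.26 Å for C7-H7 at the transition state. One convention comes in here: the bond orders are of Wiberg's kind, in the IAO basis and the charges are IAO charges, at B3LYP-D3(BJ)/def2-SVP. On average the four forming and breaking bonds stand at 40% of their change in bond order at the transition state, and the transition state is early.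

Now the electrons. Partner A has given up 0.25 e of charge at the transition state, and partner B has taken up 0.25 e of charge at the transition state. Between the frontier orbitals of the two molecules, the gap from the HOMO of partner A to the LUMO of partner B at B3LYP-D3(BJ)/def2-SVP, 3.4 eV, is smaller than the gap from the HOMO of partner B to the LUMO of partner A at B3LYP-D3(BJ)/def2-SVP, 6.2 eV.

Next comes the height of the pass. Barriers are counted from the separated molecules; unless something else is named they are given in electronic energy, in the gas phase, at B3LYP-D3(BJ)/def2-TZVP//B3LYP-D3(BJ)/def2-SVP. The step has a barrier in electronic energy above the separated molecules at B3LYP-D3(BJ)/def2-TZVP//B3LYP-D3(BJ)/def2-SVP in the gas phase that comes to 24.8 kcal/mol.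

What does it cost to bend each partner into shape? The electronic distortion energy of partner A at B3LYP-D3(BJ)/def2-SVP in the gas phase, 31.8 kcal/mol, is larger than that of partner B, 12.0 kcal/mol. The 31.8 kcal/mol of electronic energy to distort partner A, the 12.0 kcal/mol of electronic energy to distort partner B and the electronic interaction energy of -22.9 kcal/mol between them add up to the barrier of 20.9 kcal/mol in electronic energy above the separated molecules at B3LYP-D3(BJ)/def2-SVP in the gas phase.

Where does the step end? The two products close it with a reaction energy in electronic energy between the separate, relaxed molecules of the two sides at B3LYP-D3(BJ)/def2-TZVP//B3LYP-D3(BJ)/def2-SVP in the gas phase that comes to -36.5 kcal/mol. B3LYP-D3(BJ)/def2-TZVP puts this step's barrier too low: on the same geometries ωB97M-V/def2-TZVP gives 31.9 kcal/mol.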